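Bond making and bond breaking centre on a palladium complex in this step: `[Pd+:4]<-1<-2(<-[CH:3](=[CH2:1]1)C(OC)=O)([c:2]1cc(cc(-c3ccc4c(C(C)(C)OC(=N4)S)c3)c1)F)<-[P:6](C(C)C)(CC[P:5]2(C(C)C)C(C)C)C(C)C>>[Pd+:4]<-1<-2([C@@H:3]([CH2:1][c:2]32cc(cc(c3)-c2cc3c(cc2)N=C(S)OC3(C)C)F)C(=O)OC)<-[P:6](C(C)C)(C(C)C)CC[P:5]1(C(C)C)C(C)C`. In the drawing C2-C1 forms while Pd4-C1 breaks and Pd4-C2 loosens; C3-C1 drops from a double to a single bond, and Pd4-C3 turns from a dative into a single bond. The step is the shift of an aryl carbon from cationic palladium to a bound alkene. The aryl ring on Pd4 carries a fluorine atom and a second aryl ring, which is fused to a ring holding oxygen, nitrogen and a carbon with a thiol group. C1 is the terminal methylene carbon of the alkene, and C3 carries a methyl ester. At the start Pd4 carries bis(diisopropylphosphino)ethane, with an ethane bridge joining P5 and P6, each of which also bears isopropyl groups. The source of both energies and geometries is the neural network potential OrbMol v2. The drawing leaves several matters open. Which groups lie opposite the carbons on the metal, and does the arrangement change along the way? On Pd4, C2 lies opposite P5 at the start and C3 opposite P6 at the end; forms with the ligands rearranged were not computed. How does the alkene lie against the other ligands before the shift? At the start the alkene already lies near the plane of the other ligands, and the cost of turning it from an upright form is not counted. Does C2 stay on the metal once the new bond exists? At the end C2 still fills a site on Pd4, and the drawing gives this looser hold as an arrow. What charge does the whole carry, and does a partner ion accompany it? The whole bears one positive charge in all, with no counterion. The new carbon-carbon contact comes first in the geometric account. At the saddle point C2-C1 is 2.08 Å; it is 2.65 Å at the start and 1.52 Å at the end. The contacts of the metal with the migrating carbon and the terminal carbon follow. Pd4-C2 passes from 2.07 Å at the start to 2.14 Å at the saddle point, and at the start Pd4-C1 is 2.36 Å, at the transition state 2.32 Å, at the end 2.76 Å. The former alkene unit and its remaining contact with the metal complete the picture. C3-C1 goes from 1.36 Å through 1.42 Å at the transition state to 1.53 Å, and Pd4-C3 moves from 2.14 Å at the saddle to 2.09 Å at the end. The phosphorus atoms of the chelate also take part. Pd4-P5 comes to 2.32 Å at the transition state, against 2.39 Å at the start and 2.26 Å at the end, and at the saddle point Pd4-P6 comes to 2.33 Å; it is 2.29 Å at the start and 2.38 Å at the end. OrbMol v2 imitates ωB97M-V/def2-TZVPD; a small network trained at this level on similar steps corrected its electronic energies. At the start the angle P5-Pd4-P6 is 86°, at the saddle point 87°, at the end 87°. Gas-phase electronic energy is meant, measured from the starting form. This step carries a barrier that comes to 8.4 kcal/mol. The barrier rests on a single initial conformer. The end lies 18.6 kcal/mol below the start. The other steps of the cycle were not computed.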